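Question: how high is the barrier of the step `CCC[C@@H:2]([F:1])[CH2:4][SiH2:7]C>>CCC[CH:2]=[CH2:4].C[SiH2:7][F:1]`, and how does the quoted number depend on what is counted?

C2 carries the fluorine F1, a propyl chain and one hydrogen. Its neighbour C4 is a methylene carbon bonded to Si7, and Si7 carries a methyl group and two hydrogens. The products are the alkene `[CH2:4]=[CH:2]CCC` and `C[SiH2:7][F:1]`. As drawn, Si7-F1 forms, Si7-C4 breaks, C2-F1 breaks, and C4-C2 rises to a double bond.

As drawn, from left to right, this step is a four-centre beta-elimination of a 2-substituted ethylsilane.

The forecaster mistakenly expected the very strong silicon-fluorine bond to outweigh the loss of the carbon-fluorine and silicon-carbon bonds, though on its own it is weaker than those two together. On the forecaster's view, the new pi bond of the alkene should add to that driving force. The forecaster pictured a four-centre transition state with developing carbocation character at C2. It reasoned that silicon would tolerate the incoming fluorine. The propyl group on C2 should stabilise that charge somewhat, and the methyl group on silicon should assist slightly. The forecaster argued that the gas phase would leave charge separation unsupported and that the geometry would force poor overlap.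

The setting, unless another is named: electronic energy, ωB97M-V/def2-TZVP//B3LYP-D3(BJ)/def2-SVP, the gas phase, with a barrier measured from the reactant at its lowest located minimum.

The calculation gives a barrier that comes to 31.6 kcal/mol in electronic energy above the reactant at its lowest located minimum at ωB97M-V/def2-TZVP//B3LYP-D3(BJ)/def2-SVP in the gas phase.

The blind forecast of 32.0 kcal/mol for the barrier in electronic energy above the reactant at its lowest located minimum at ωB97M-V/def2-TZVP//B3LYP-D3(BJ)/def2-SVP in the gas phase turned out 0.4 kcal/mol too high, which counts as a hit.

Now the kind of energy. Zero-point energy is the vibrational energy that a molecule retains even at its lowest vibrational level. With that term included, the answer is a barrier that comes to 30.1 kcal/mol in electronic energy with zero-point energy above the reactant at its lowest located minimum at ωB97M-V/def2-TZVP//B3LYP-D3(BJ)/def2-SVP in the gas phase. Enthalpy gives a barrier that comes to 30.1 kcal/mol in enthalpy above the reactant at its lowest located minimum at ωB97M-V/def2-TZVP//B3LYP-D3(BJ)/def2-SVP in the gas phase. Free energy brings a barrier that comes to 30.0 kcal/mol in free energy (harmonic, 1 atm) above the reactant at its lowest located minimum at ωB97M-V/def2-TZVP//B3LYP-D3(BJ)/def2-SVP in the gas phase. The treatment of the low modes gives a barrier that comes to 30.1 kcal/mol in free energy (low modes after Grimme, 1 atm) above the reactant at its lowest located minimum at ωB97M-V/def2-TZVP//B3LYP-D3(BJ)/def2-SVP in the gas phase. The other standard state gives a barrier that comes to 30.0 kcal/mol in free energy (harmonic, 1 M) above the reactant at its lowest located minimum at ωB97M-V/def2-TZVP//B3LYP-D3(BJ)/def2-SVP in the gas phase. Its counterpart with the treated low modes is a barrier that comes to 30.1 kcal/mol in free energy (low modes after Grimme, 1 M) above the reactant at its lowest located minimum at ωB97M-V/def2-TZVP//B3LYP-D3(BJ)/def2-SVP in the gas phase.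

Next comes the level of theory: level after level on the same structures (the saddle point and the minima on both sides, from B3LYP-D3(BJ)/def2-SVP), the barrier in electronic energy above the reactant at its lowest located minimum in the gas phase reads 34.3 kcal/mol at B3LYP-D3(BJ)/def2-SVP, 32.3 kcal/mol at B3LYP-D3(BJ)/6-31G(d), 29.9 kcal/mol at B3LYP-D3(BJ)/def2-TZVP, 35.6 kcal/mol at ωB97X-D/6-311+G(d,p) and 31.6 kcal/mol at ωB97M-V/def2-TZVP. Staying with the same functional, with B3LYP-D3(BJ)/def2-SVP as the reference, B3LYP-D3(BJ)/6-31G(d)//B3LYP-D3(BJ)/def2-SVP gives a barrier, counted from the reactant at its lowest located minimum, that is 2.0 kcal/mol lower, in electronic energy in the gas phase, and with B3LYP-D3(BJ)/def2-SVP as the reference, B3LYP-D3(BJ)/def2-TZVP//B3LYP-D3(BJ)/def2-SVP gives a barrier, counted from the reactant at its lowest located minimum, that is 4.4 kcal/mol lower, in electronic energy in the gas phase. Changing the functional as well, with B3LYP-D3(BJ)/def2-SVP as the reference, ωB97X-D/6-311+G(d,p)//B3LYP-D3(BJ)/def2-SVP gives a barrier, counted from the reactant at its lowest located minimum, that is 1.3 kcal/mol higher, in electronic energy in the gas phase.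

Solvent shifts come last: the barrier, counted from the reactant at its lowest located minimum, falls by 1.6 kcal/mol on the way from the gas phase into a conductor-like polarizable continuum model of toluene, at B3LYP-D3(BJ)/def2-SVP, in electronic energy, and the barrier, counted from the reactant at its lowest located minimum, falls by 1.5 kcal/mol on the way from the gas phase into the SMD (solvation model based on density) continuum model of toluene, at B3LYP-D3(BJ)/def2-SVP, in electronic energy. For the other solvent, the barrier, counted from the reactant at its lowest located minimum, falls by 2.9 kcal/mol on the way from the gas phase into a conductor-like polarizable continuum model of acetonitrile, at B3LYP-D3(BJ)/def2-SVP, in electronic energy, and the barrier, counted from the reactant at its lowest located minimum, falls by 3.2 kcal/mol on the way from the gas phase into the SMD (solvation model based on density) continuum model of acetonitrile, at B3LYP-D3(BJ)/def2-SVP, in electronic energy.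

The step ends in a reaction energy of -16.5 kcal/mol in electronic energy between the minima at the two ends of the path at ωB97M-V/def2-TZVP//B3LYP-D3(BJ)/def2-SVP in the gas phase. The path also carries a reaction energy of -12.8 kcal/mol in electronic energy between the minima at the two ends of the path at B3LYP-D3(BJ)/def2-SVP in the gas phase. The calculation also reports a reaction energy of -13.2 kcal/mol in electronic energy between the separate, relaxed molecules of the two sides at ωB97M-V/def2-TZVP//B3LYP-D3(BJ)/def2-SVP in the gas phase. The blind forecast of -25.0 kcal/mol for the reaction energy in electronic energy between the separate, relaxed molecules of the two sides at ωB97M-V/def2-TZVP//B3LYP-D3(BJ)/def2-SVP in the gas phase turned out 11.8 kcal/mol too low.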